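`C=C[N:9]=[N+:8]=[N-:4].C/[CH:1]=[CH:7]\[N+](=O)[O-]>>C=C[N:9]1[N:8]=[N:4][C@@H:7]([N+](=O)[O-])[C@H:1]1C`

`C=CC[N:9]=[N+:8]=[N-:4].C/[CH:1]=[CH:7]\[N+](=O)[O-]>>C=CC[N:9]1[N:8]=[N:4][C@@H:7]([N+](=O)[O-])[C@H:1]1C`

One class holds both reactions shown: taken from left to right as drawn, either one is a 1,3-dipolar cycloaddition of an azide to an alkene.

One change between the two structures: the group on N9, a vinyl group in the vinyl member and an allyl group in the allyl member. Left-hand side, both members: two molecules, an organic azide with the chain N9, N8, N4, and an alkene with a methyl group on C1 and a nitro group on C7. Right-hand side, both members: one molecule, with a five-membered ring of N9, N8, N4, C7 and C1. New on the right: N9-C1 and N4-C7, two bonds that form. C1-C7 drops to a single bond, and so does N8-N9. No bond is drawn as gone, and the formal charges on N8 and N4 are absent on the right. Now the group. On both sides it sits on N9, itself an atom whose bonds change, and on the right N9 is a ring atom. In the vinyl member the carbon-carbon double bond of the group is attached straight to N9. In the allyl member a methylene carbon stands on N9, and the double bond of the group begins at the next carbon.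

Lower means further towards the negative; at 1.0 kcal/mol or less apart, two reaction energies are too close to call; a reaction energy is, for both members, the difference between the separate, relaxed molecules of the two sides, left-hand side subtracted from right-hand side; the structures of reactants and products were optimised once, in the gas phase, and both media use them; the four reaction energies are electronic energies, computed at B3LYP-D3(BJ)/def2-SVP.

In the gas phase the reaction energy of the vinyl member is -27.1 kcal/mol and that of the allyl member -28.4 kcal/mol; the difference comes to 1.3 kcal/mol, and the lower value belongs to the allyl member.

For the reaction energy in a conductor-like polarizable continuum model of toluene the calculation returns -27.6 kcal/mol for the vinyl member and -28.9 kcal/mol for the allyl member; the allyl member's reaction energy is the lower of the two, by 1.3 kcal/mol.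

The allyl member's reaction energy less the vinyl member's equals the energy of an exchange on paper, in which the allyl member's reaction runs forwards and the vinyl member's backwards.

The shifts from the gas phase to the conductor-like model of toluene are -0.5 kcal/mol (the vinyl member) and -0.5 kcal/mol (the allyl member): the difference stays at -1.3 kcal/mol, the same to the tenth.

For 837 counted pairs from 758 reactions of the class, signs aside, the median is 0.5 kcal/mol for a reaction energy's shift and 0.3 kcal/mol for a difference's change, and 0.7 kcal/mol bounds the change in eight pairs out of ten; ranking is possible in the gas phase for 574 pairs: in the conductor-like model of toluene the ranking comes out the same in 541, opposite in none, too close to call in 33; this pair was itself counted for the class.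

Given a further pair from this class, the difference in the gas phase is kept as the estimate in the conductor-like model of toluene, with 0.7 kcal/mol either way covering eight cases out of ten; in 541 of the 574 ranked pairs the lower member stays the same; for a single reaction energy the median shift is 0.5 kcal/mol: above a difference's 0.3 kcal/mol, yet under twice that; what is measured is the change of medium, not the error of the continuum model.

In this pair the difference is the same to the tenth at both settings, within the rule's 0.7 kcal/mol; the ranking is the same both times: the allyl member lies lower in the gas phase and in the conductor-like model of toluene.

How often such an estimate holds was counted on some computed cases of the class; for further cases it may hold less often.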